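`C[C:3]1(C)[CH:4]=[C:1](C2OCCO2)[CH:8]=[CH:7][S:9]1`

Look first at what sits around the reacting atoms. C3 carries two methyl groups and is bonded to S9 in the ring, C1 carries the five-membered dioxolane ring, and C7, next to S9, bears a hydrogen. Here is the step as drawn: `C[C:3]1(C)[CH:4]=[C:1](C2OCCO2)[CH:8]=[CH:7][S:9]1>>C[C:3](C)=[CH:4]/[C:1](C1OCCO1)=[CH:8]\[CH:7]=[S:9]`. As drawn, from left to right, this step is a six-electron ring opening of a 2H-thiopyran, in which the bond from sulfur to the saturated ring carbon breaks, to an open-chain thiocarbonyl compound with a cis middle double bond.

What does the drawing tell you about the bonds? The ring holds six atoms: S9, C3, C4, C1, C8 and C7. S9-C3 breaks, and it is the one bond that does, so the ring becomes an open chain. S9-C7, C3-C4 and C1-C8 each rise to a double bond, and C4-C1 and C8-C7 each drop to a single bond.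

What would you predict from that, with no calculation at hand? The forecaster reasoned that the S9-C3 break and the shift of the pi bonds along the chain would run through one transition state. One would expect a single smooth stage with no intermediate on the way. The forecaster argued that the thiocarbonyl pi bond at S9-C7 would be weak compared with the sigma bond it would replace. That should leave the open chain well above the ring. Such a climb should give a transition state resembling the open chain. The forecaster judged that transition state late, with S9-C3 already long. The forecaster thought the two methyl groups on C3 would take something off the climb, and it guessed one figure for the barrier.

Now follow the path. From here on, what follows is electronic energy at B3LYP-D3(BJ)/def2-SVP in the gas phase, with each barrier counted from the minimum at the reactant end of the path, wherever nothing else is named. The bond orders are of Wiberg's kind, in the IAO basis and the charges are IAO charges. Keep your eye on S9-C3. 23% into the stretch of the path in which the bonds change, the electronic energy at B3LYP-D3(BJ)/def2-SVP in the gas phase stands at 14.2 kcal/mol above the minimum at the reactant end of the path; S9-C3 is 2.20 Å long (bond order 0.78).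

Where does the transition state lie? The transition state is reached at 66% of the stretch of the path in which the bonds change. The blind forecast that the transition state would be late holds: judged by how far the bond change has come at the transition state, 73% (under 40% early, over 60% late), the transition state is late; the per cent of the stretch says where it lies on the way, which is another measure.

How high is the climb to that point? The calculation gives a barrier that comes to 31.7 kcal/mol above the minimum at the reactant end of the path, in electronic energy at ωB97M-V/def2-TZVP//B3LYP-D3(BJ)/def2-SVP in the gas phase, and next to it stands a barrier that comes to 23.2 kcal/mol above the minimum at the reactant end of the path, in electronic energy at B3LYP-D3(BJ)/def2-SVP in the gas phase. The blind forecast of 27.0 kcal/mol for the barrier in electronic energy above the minimum at the reactant end of the path at B3LYP-D3(BJ)/def2-SVP in the gas phase came out 3.8 kcal/mol too high.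

And the shape of the profile? The blind forecast that the path would run in one stage holds: the path has a single stage.

Now take S9-C3 once more. 99% into the stretch of the path in which the bonds change, the electronic energy at B3LYP-D3(BJ)/def2-SVP in the gas phase stands at 21.3 kcal/mol above the minimum at the reactant end of the path; S9-C3 is 2.94 Å long (bond order 0.08). At 99% of that stretch the path is not yet at its end: the energy there lies 3.3 kcal/mol above the minimum at the product end of the path. The step comes with an 18.0 kcal/mol reaction energy between the minima at the two ends of the path, in electronic energy at B3LYP-D3(BJ)/def2-SVP in the gas phase.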